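What does this ring do in the step drawn here, and how high is its barrier?

Read the groups off the drawing to begin with: the reaction is `CC(C)(C)O[C:6]1=[CH:3][C:4](=[O:9])[C:1](=[O:10])[N:7]1C>>CC(C)(C)O/[C:6](=[N:7]\C)[CH:3]=[C:4]=[O:9].[C-:1]#[O+:10]`, and in the reactant a methyl group sits on N7, a tert-butoxy group on C6 and a single hydrogen on C3.

The step drawn here, read from left to right, is a loss of carbon monoxide from a pyrrole-2,3-dione to an imidoylketene.

The reactant `C[N:7]1[C:1](=[O:10])[C:4](=[O:9])[CH:3]=[C:6]1OC(C)(C)C` is a five-membered ring made of N7, C1, C4, C3 and C6. Two neighbouring ring carbons carry carbonyl oxygens: C1 bears O10 and C4 bears O9. C1 is bonded to N7, so it is an amide carbonyl carbon, and C4 is a ketone carbonyl carbon standing between C1 and C3. The ring's one carbon-carbon double bond is C3-C6, and C6 is also bonded to N7 and to the oxygen of the tert-butoxy group.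

Two bonds break, N7-C1 and C1-C4, and these are the two bonds that tie C1 into the ring. C1 therefore departs with O10 as carbon monoxide, `[C-:1]#[O+:10]`, where C1-O10 is drawn as a triple bond in place of the double bond of the ring carbonyl.

What remains is the open chain `C/[N:7]=[C:6](/[CH:3]=[C:4]=[O:9])OC(C)(C)C`. In it, N7-C6 rises to a double bond, so N7, with its methyl group, is now an imine nitrogen on C6. C3-C6 drops to a single bond, and C4-C3 rises to a double bond, so C3, with its hydrogen, and C4, with O9, make up the ketene end. C6 keeps the tert-butoxy group.

Barriers from the reactant at its lowest located minimum, in electronic energy, in the gas phase, on geometries optimised at B3LYP-D3(BJ)/def2-SVP. From M06-2X/def2-TZVP to ωB97M-V/def2-TZVP this step's barrier goes from 45.7 kcal/mol to 45.5 kcal/mol: by -0.2 kcal/mol. Over 176 steps of the class, computed alike, that change has a median of +0.1 kcal/mol; its middle eight tenths run from -0.3 kcal/mol to +0.5 kcal/mol: this step lies inside that span. A small median move, +0.1 kcal/mol: what counts on a next step of this class computed alike is the allowance, 0.4 kcal/mol around the barrier at M06-2X/def2-TZVP with the median added: it held in eight of ten or more of these steps. This step's own sum, 45.8 kcal/mol, misses its barrier at ωB97M-V/def2-TZVP by 0.3 kcal/mol: within the allowance; without the median added the miss is 0.2 kcal/mol; this step is itself among the 176 steps counted.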